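How much of this reaction could somebody work out from the structures alone, before any calculation?

Let us begin with what the forecaster could see and what it could not. It had the structures, the bonds that change, the level, the medium and the question asked, and none of the calculation's numbers. You can stand exactly where it stood, so take the drawing slowly.

The step as drawn is `COC(=O)C[N-:1]/[N+:9](C)=[N:2]/C.C[C:3]#[CH:6]>>COC(=O)C[N:1]1[N:9](C)[N:2](C)[C:3](C)=[CH:6]1`. As drawn, from left to right, this step is a 1,3-dipolar cycloaddition of an azimine to an alkyne. To keep the two molecules apart by name, partner A is `C/[N:2]=[N+:9](\C)[N-:1]CC(=O)OC`, which bears N1, N2 and N9, and partner B is `[CH:6]#[C:3]C`, which bears C3 and C6.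

Read partner A from left to right. The ester group is attached to a methylene, and that methylene is bonded to N1, which carries the formal negative charge. N9 stands in the middle of the three nitrogens, bears a methyl group and carries the formal positive charge. N2, at the far end, is double-bonded to N9 and bears a methyl group of its own. Partner B is short: C3 bears the methyl group, and C6 is the terminal carbon with its hydrogen. Two bonds form, N2-C3 and N1-C6, so a five-membered ring closes. On the way the triple bond C3-C6 drops to a double bond, and N2-N9 drops to a single bond. The drawn product carries neither of the two formal charges.

From there the forecaster reasoned toward four things. The forecaster reasoned that the anionic N1 would be the most nucleophilic end of the dipole. It expected N1 to bond to C6 as the unsubstituted and, it supposed, more electrophilic end of the alkyne, though that polarity is probably mistaken, since the alkyne's methyl group makes C6 the more nucleophilic end. The forecaster expected the methyl group on N2 to meet the methyl group on C3 at the other end. It thought N2 the weaker nucleophile as well. It concluded that N1-C6 should be the shorter forming bond and N2-C3 the longer one.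

The forecaster reasoned that an unactivated alkyne would be a poor partner for a dipole. It thought that forming two bonds would cost free energy, and it judged the azimine a reactive dipole all the same. The forecaster inferred a free-energy barrier from these points, counted from the complex of the two partners. The forecaster pictured both forming bonds still short of their final lengths and the alkyne clearly bending. It concluded that the transition state should be central.

Now the calculation, one item at a time, starting at the end of the dipole that bears the methyl group. The optimised transition state has N2-C3 at 2.17 Å at the transition state. The forecast of 2.35 Å for N2-C3 proved 0.18 Å too long. At the other end the structure shows N1-C6 at 2.11 Å. The forecast of 2.15 Å for N1-C6 proved 0.04 Å too long, which counts as a hit. Set side by side, N1-C6 at the transition state, 2.11 Å, is shorter than N2-C3, 2.17 Å. For scale, the product holds N2-C3 at 1.41 Å at the product end of the path and N1-C6 at 1.44 Å.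

Next come bond orders and charges, and here charges are IAO charges and bond orders are Wiberg bond orders in the IAO basis, at B3LYP-D3(BJ)/def2-SVP. The two new bonds stand at a bond order of 0.35 for N2-C3 at the transition state and a bond order of 0.37 for N1-C6. Inside the dipole the calculation places a bond order of 1.30 for N2-N9 and a bond order of 1.29 for N9-N1. Between the alkyne carbons there is a bond order of 2.45 for C3-C6. Now compare each new bond with its final state. N2-C3 has made 31% of its change in bond order, and N1-C6 has made 37% of its change in bond order. The two forming bonds have made 34% of their change in bond order on average, with a synchronicity of 0.92 at the transition state. The blind forecast that the transition state would be central does not hold: the saddle point is early. The path has a single stage.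

Turn now to the atoms themselves. The nitrogen that bears the methylene has a charge of -0.30 e on N1 at the reactant end of the path and then a charge of -0.24 e on N1 at the transition state. Its counterpart at the other end of the dipole has a charge of -0.33 e on N2 at the reactant end of the path and then a charge of -0.25 e on N2 at the transition state. The terminal alkyne carbon goes from a charge of -0.26 e on C6 at the reactant end of the path to a charge of -0.24 e on C6 at the transition state. The carbon with the methyl group goes from a charge of -0.01 e on C3 at the reactant end of the path to a charge of -0.03 e on C3 at the transition state.

The frontier orbitals are worth a look as well. Partner A has the HOMO of partner A at -5.8 eV at B3LYP-D3(BJ)/def2-SVP and the LUMO of partner A at -0.8 eV at B3LYP-D3(BJ)/def2-SVP. Partner B has the HOMO of partner B at -7.3 eV at B3LYP-D3(BJ)/def2-SVP and the LUMO of partner B at 1.3 eV at B3LYP-D3(BJ)/def2-SVP. Pairing them across the two molecules, the gap from the HOMO of partner B to the LUMO of partner A at B3LYP-D3(BJ)/def2-SVP, 6.5 eV, is smaller than the gap from the HOMO of partner A to the LUMO of partner B at B3LYP-D3(BJ)/def2-SVP, 7.1 eV.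

Energies come last, and unless something else is named, barriers are counted from the complex of the two partners and given in free energy (harmonic, 1 M), in the gas phase, at ωB97M-V/def2-TZVP//B3LYP-D3(BJ)/def2-SVP. The whole step comes with a reaction energy that comes to -35.1 kcal/mol in free energy (harmonic, 1 M) between the minima at the two ends of the path at ωB97M-V/def2-TZVP//B3LYP-D3(BJ)/def2-SVP in the gas phase. What does it cost to bring each molecule into its shape at the saddle point? The electronic distortion energy of partner A at B3LYP-D3(BJ)/def2-SVP in the gas phase, 17.8 kcal/mol, is larger than that of partner B, 12.4 kcal/mol. Then the interaction between the two comes in. The 17.8 kcal/mol of electronic energy to distort partner A, the 12.4 kcal/mol of electronic energy to distort partner B and the electronic interaction energy of -14.4 kcal/mol between them add up to the barrier of 15.8 kcal/mol in electronic energy above the separated molecules at B3LYP-D3(BJ)/def2-SVP in the gas phase. Last comes a barrier of 28.2 kcal/mol in free energy (harmonic, 1 M) above the complex of the two partners at ωB97M-V/def2-TZVP//B3LYP-D3(BJ)/def2-SVP in the gas phase. The blind forecast of 28.0 kcal/mol for the barrier in free energy (harmonic, 1 M) above the complex of the two partners at ωB97M-V/def2-TZVP//B3LYP-D3(BJ)/def2-SVP in the gas phase proved 0.2 kcal/mol too low, which counts as a hit.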